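`C[C:7]1(C)[C:8](=O)[CH:6]=[C:9]1c1ccc([N+](=O)[O-])cc1`

Two methyl groups sit on C7, a para-nitrophenyl group sits on C9, C8 carries the carbonyl oxygen and C6 carries a single hydrogen. The reactant holds a ring of four carbon atoms, with a ketone and a carbon-carbon double bond inside that ring. C7 is bonded to C8 and to C9, and C6 stands between C8 and C9, double-bonded to C9.

The step as drawn runs `C[C:7]1(C)[C:8](=O)[CH:6]=[C:9]1c1ccc([N+](=O)[O-])cc1>>C[C:7](C)=[C:9](c1ccc([N+](=O)[O-])cc1)[CH:6]=[C:8]=O`. The step drawn here, read from left to right, is an electrocyclic ring opening of a cyclobutenone to a vinylketene.

Side by side, the two drawings show that C8-C7 breaks. C9-C7 rises to a double bond, C8-C6 rises to a double bond and C6-C9 drops to a single bond. The methyl groups stay on C7, the para-nitrophenyl group stays on C9, the hydrogen stays on C6 and the oxygen stays on C8, which on the right carries two double bonds.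

What the drawing leaves open is the path between the two sides: where its highest point lies, how high that point is, and how much of the ring bond remains along the way.

Two conventions hold from here on. Barriers are counted from the minimum at the reactant end of the path; unless something else is named they are given in electronic energy, in the gas phase, at B3LYP-D3(BJ)/def2-SVP. By bond order is meant the Wiberg bond order in the IAO basis, by charge the IAO charge.

The bond to watch is C8-C7, the ring bond between the carbonyl carbon and the carbon bearing the two methyl groups. What are its length and order at a point near the start of the stretch? At 5% of the stretch of the path in which the bonds change the electronic energy at B3LYP-D3(BJ)/def2-SVP in the gas phase is 13.4 kcal/mol above the minimum at the reactant end of the path, with C8-C7 at 1.67 Å (bond order 0.83).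

Where on the path does C8-C7 stand mid-change? C8-C7 is half changed at 44% of the stretch of the path in which the bonds change.

Where does the transition state lie? The transition state comes at 50% of that stretch.

How far has the bond change come at that point? Judged by how far the bond change has come at the transition state, 59% (under 40% early, over 60% late), the transition state is central; the per cent of the stretch says where it lies on the way, which is another measure.

How high is the transition state? The calculation puts the climb at a 27.6 kcal/mol barrier in electronic energy above the minimum at the reactant end of the path at B3LYP-D3(BJ)/def2-SVP in the gas phase, with a 30.9 kcal/mol barrier in electronic energy above the minimum at the reactant end of the path at ωB97M-V/def2-TZVP//B3LYP-D3(BJ)/def2-SVP in the gas phase beside it.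

How much of C8-C7 remains on the far side of the transition state? At 75% of the stretch of the path in which the bonds change the electronic energy at B3LYP-D3(BJ)/def2-SVP in the gas phase is 23.3 kcal/mol above the minimum at the reactant end of the path, with C8-C7 at 2.35 Å (bond order 0.17).

The point at 75% of that stretch is not the path's end: its energy stands 22.4 kcal/mol above the minimum at the product end of the path. The calculation gives a reaction energy of 0.9 kcal/mol in electronic energy between the minima at the two ends of the path at B3LYP-D3(BJ)/def2-SVP in the gas phase.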